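At the reactant end of the path, before any bond has started to change, the two molecules stand as drawn: `C/[N:6]=[N+:3](\C)[N-:5]C(=O)CC#N.FC(F)(F)[C:2]#[CH:8]>>C[N:6]1[N:3](C)[N:5](C(=O)CC#N)[CH:8]=[C:2]1C(F)(F)F`. The step drawn here, read from left to right, is a 1,3-dipolar cycloaddition of an azimine to an alkyne.

What is the azimine here? It is a chain of three nitrogen atoms, with N3 in the middle and N6 and N5 at its ends. N6 carries a methyl group and is joined to N3 by a double bond. N3 carries a methyl group of its own and the formal plus charge. N5 carries the formal minus charge and an acyl group. The carbonyl carbon of that group is bonded directly to N5, and the methylene group beside the carbonyl carries a cyano group.

What is the alkyne? It is a terminal alkyne, with a triple bond between C2 and C8. C2 bears a trifluoromethyl group, and C8 bears a hydrogen atom.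

Which atoms meet? The two ends of the nitrogen chain meet the two alkyne carbons. N6-C2 forms, joining the methyl-bearing nitrogen to the carbon with the trifluoromethyl group. N5-C8 forms, joining the acyl-bearing nitrogen to the carbon with the hydrogen. Two bonds form, and every connection drawn in the two starting molecules remains in the product.

What becomes of the multiple bonds and the charges? N6-N3 drops to a single bond. The triple bond of the alkyne stands as a double bond in the product, between C2 and C8. The formal plus and minus charges on N3 and N5 are gone from the drawn product.

What does the product look like? It is a ring of five atoms, which runs N6, N3, N5, C8, C2 and back to N6, with its three nitrogen atoms in an unbroken row. Each atom keeps what it bore at the start: a methyl group on N6, a methyl group on N3, the acyl group with its cyano end on N5, the hydrogen on C8 and the trifluoromethyl group on C2.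

What stands between the two ends of the path? A saddle point stands there, and at it the reacting atoms N6, N3, N5, C8 and C2 form a ring of five atoms.

How far a bond has come means the share that it has made of its change in Wiberg bond order between the path's two ends; energies are electronic, at B3LYP-D3(BJ)/def2-SVP, in the gas phase, counted from the complex of the two partners. 12.5 kcal/mol up to the saddle point, -51.6 kcal/mol from end to end of the path. At the saddle point N6-C2 measures 2.16 Å (bond order 0.33) and N5-C8 measures 2.10 Å (bond order 0.34).

31%: so far, on the mean, the two forming bonds have come at the saddle point; over 158 steps of the class, computed alike, the median is 30%, and the middle eight tenths run from 28% to 32%: this step lies at the upper edge of that span, within a point of its end. These steps split at their median reaction energy, -51.5 kcal/mol: the more downhill half has its saddle points at a median of 29%, the other half at 30%: within a point of each other: in this class the two halves do not part; this step is of the more downhill half. Beside two other classes computed alike, from the most downhill on, each with its median reaction energy and the median of how far the bonds have come at its saddle points: this step's class, 158 steps: -51.5 kcal/mol, 30%; a ring closure of an alpha-diazoimine to a 1,2,3-triazole, 54 steps: -22.4 kcal/mol, 20%; an electrocyclic ring opening of a cyclobutenone to a vinylketene, 632 steps: -1.5 kcal/mol, 59%. Within 2 points of the median of this step's class: there lie eight of ten or more of its steps, and so much a next step of the class has to allow for.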